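The starting molecule `C[c:4]1[c:2](O)o[cH:8][c:5]1O` is a five-membered ring made of one oxygen and four carbons. C2 and C8 are the two carbons bonded to the ring oxygen. C2 bears a hydroxyl group, C8 a hydrogen. C4, bonded to C2, bears the methyl group, and C5, between C4 and C8, bears the second hydroxyl group.

What has to happen to reach `C[C:4]1=[C:5](O)[CH:8]2O[C:2]21O`? The C2-C8 bond forms across the ring. C2 and C8 stay bonded to the oxygen, so these three atoms make a three-membered ring. C2, C4, C5 and C8 make a four-membered ring that shares the new bond. In the product as drawn, C5-C4 is a double bond, and both C2 and C8 have four single bonds. No bond of the starting molecule breaks.

Where do the structures come from? The saddle point of this step and the minima on both sides of it were optimised at B3LYP-D3(BJ)/def2-SVP in the gas phase. Each of the other levels is a single point on these same geometries.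

How are the energies counted? In what follows, barriers are counted from the minimum at the reactant end of the path; unless something else is named they are given in electronic energy, in the gas phase, at B3LYP-D3(BJ)/def2-SVP.

How high is the climb from the five-membered ring to the saddle point, at the geometry's own level and at the two others? As for the answer, on the geometries optimised at B3LYP-D3(BJ)/def2-SVP, the saddle point's and those of the minima on both sides, the barrier in electronic energy above the minimum at the reactant end of the path in the gas phase comes to 83.6 kcal/mol at B3LYP-D3(BJ)/def2-SVP, 82.5 kcal/mol at M06-2X/def2-TZVP and 81.0 kcal/mol at ωB97M-V/def2-TZVP.

Where does the bicyclic product lie against the starting ring? For the geometry's own level the result is a 61.5 kcal/mol reaction energy in electronic energy between the minima at the two ends of the path at B3LYP-D3(BJ)/def2-SVP in the gas phase. The first single-point level yields a 57.3 kcal/mol reaction energy in electronic energy between the minima at the two ends of the path at M06-2X/def2-TZVP//B3LYP-D3(BJ)/def2-SVP in the gas phase. The second yields a 56.0 kcal/mol reaction energy in electronic energy between the minima at the two ends of the path at ωB97M-V/def2-TZVP//B3LYP-D3(BJ)/def2-SVP in the gas phase.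

By how much does each single-point barrier differ from that of the geometry's own level, and which way? Taking the levels in the same order, set against B3LYP-D3(BJ)/def2-SVP, M06-2X/def2-TZVP//B3LYP-D3(BJ)/def2-SVP lowers the barrier, counted from the minimum at the reactant end of the path, by 1.1 kcal/mol, both in electronic energy in the gas phase. For the remaining level, set against B3LYP-D3(BJ)/def2-SVP, ωB97M-V/def2-TZVP//B3LYP-D3(BJ)/def2-SVP lowers the barrier, counted from the minimum at the reactant end of the path, by 2.6 kcal/mol, both in electronic energy in the gas phase.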